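Student: How high is the barrier when `C[C:7](=[CH:4]\N)/[C:2](N)=[CH:5]\N` closes to `CC1=C(N)C(N)C1N`, and what does the transition state look like?

Tutor: Let me begin with what a forecaster thought on seeing only the two structures. The forecaster reasoned that this is a ring closure of an open chain of four carbons whose two ends join. It reasoned that each amino group of the open form is conjugated with a carbon-carbon double bond, and it thought that this stabilizes the starting material. After closure, the forecaster argued, the amino groups on C4 and C5 would sit on saturated ring carbons and would give up that conjugation. Only the amino group on C2 was expected to keep it. The forecaster therefore expected the closure to cost energy, and it expected the climb to the top to be costly as well. From that uphill course the forecaster inferred that the transition state should look like the ring, and that the two ends should already stand close to one another there.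

Now read the structures yourself. In the labelled form the reaction is `C[C:7](=[CH:4]\N)/[C:2](N)=[CH:5]\N>>C[C:7]1=[C:2](N)[CH:5](N)[CH:4]1N`. C7 carries the methyl group and C2 an amino group, while C4 and C5 are the chain ends, each with an amino group of its own. C5-C4 forms. C2-C5 drops to a single bond, C7-C4 drops to a single bond, and C2-C7 rises to a double bond. The reacting atoms make a ring of four.

What does the calculation find at the top of the path? The saddle point has a single imaginary frequency of 428i cm-1, and it shows C5-C4 at 2.22 Å at the transition state. Once the ring is closed, the calculation gives C5-C4 at 1.60 Å at the product end of the path. To speak of how the bonds stand we need a convention: charges are IAO charges and bond orders are Wiberg bond orders in the IAO basis, at B3LYP-D3(BJ)/def2-SVP. The calculation gives a C5-C4 bond order of 0.45 at the transition state, and C5-C4 has made 47% of its change in bond order. Around the ring it gives a C2-C5 bond order of 1.24, a C7-C4 bond order of 1.24 and a C2-C7 bond order of 1.45. As for the course of the change, along the path the bonds change in one stage.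

That brings us to your question about the height. A word on the convention: energies are given in electronic energy at M06-2X/def2-TZVP//B3LYP-D3(BJ)/def2-SVP in the gas phase, unless something else is named, and a barrier is counted from the minimum at the reactant end of the path. The calculation gives a barrier of 37.3 kcal/mol in electronic energy above the minimum at the reactant end of the path at M06-2X/def2-TZVP//B3LYP-D3(BJ)/def2-SVP in the gas phase. For the whole closure it gives a reaction energy of 4.6 kcal/mol in electronic energy between the minima at the two ends of the path at M06-2X/def2-TZVP//B3LYP-D3(BJ)/def2-SVP in the gas phase.

We can now go through the forecast item by item. On the barrier: the blind forecast of 42.0 kcal/mol for the barrier in electronic energy above the minimum at the reactant end of the path at M06-2X/def2-TZVP//B3LYP-D3(BJ)/def2-SVP in the gas phase came out 4.7 kcal/mol too high. On the place of the transition state along the path: the blind forecast that the transition state would be late does not hold: the transition state is central. On the distance between the two chain ends: the blind forecast of 2.10 Å for C5-C4 at the transition state came out 0.12 Å too short, which counts as a hit.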